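Two bonds are at stake in `COC(=O)C[C:5](=[O:6])[SiH:7](C)C>>COC(=O)C[C:5][O:6][SiH:7](C)C`: Si7-O6 forms and Si7-C5 breaks. The step drawn here, read from left to right, is a 1,2-shift of silicon from carbon to oxygen in an acylsilane.

What is the starting molecule? It is a methyl ester with a chain of three carbons: the ester carbon, a methylene carbon, and C5, a carbonyl carbon. C5 carries O6 by a double bond and Si7 by a single bond.

What sits at the reacting atoms? The third neighbour of C5 is the methylene carbon, which links it to the ester group. Si7 bears two methyl groups and one hydrogen beside its bond to C5. O6 is bonded to C5 alone.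

What is new in the product, `COC(=O)C[C:5][O:6][SiH:7](C)C`? O6 now bridges C5 and Si7, and C5-O6 drops to a single bond. C5 has two neighbours, O6 and the methylene carbon, and is drawn with no hydrogen and no formal charge.

Electronic energies in the gas phase, barriers from the reactant at its lowest located minimum; both levels on geometries from B3LYP-D3(BJ)/def2-SVP. From B3LYP-D3(BJ)/def2-SVP to ωB97M-V/def2-TZVP this step's barrier goes from 38.8 kcal/mol to 31.5 kcal/mol: by -7.3 kcal/mol. Over 87 steps of the class, computed alike, that change has a median of -7.0 kcal/mol; its middle eight tenths run from -7.7 kcal/mol to -6.7 kcal/mol: this step lies inside that span. Take the barrier at B3LYP-D3(BJ)/def2-SVP of a next step computed alike and add the median of its class; the barrier at ωB97M-V/def2-TZVP should lie within 0.7 kcal/mol of that: the sum lay that near in eight of ten or more of the steps counted. This step's own barriers, 38.8 kcal/mol at B3LYP-D3(BJ)/def2-SVP and 31.5 kcal/mol at ωB97M-V/def2-TZVP, differ by 7.3 kcal/mol; once the median is added the distance is 0.3 kcal/mol (the sum: 31.8 kcal/mol): within the allowance. The 87 steps counted include this step.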